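The structures as drawn put an ortho-fluorophenyl group on one reacting atom and an ester group inside the ring: `O=[C:4]1[CH2:3][C:1](c2ccccc2F)=[CH:8][CH2:9][O:5]1>>O=[C:4]=[O:5].Fc1ccccc1[C:1](=[CH2:3])[CH:8]=[CH2:9]`. As drawn, from left to right, this step is a retro-hetero-Diels-Alder loss of carbon dioxide from a 3,6-dihydro-2-pyranone to a diene. The ring of the reactant has six atoms: O5, C4, C3, C1, C8 and C9. C4 is the carbonyl carbon of the ester group; it bears an exocyclic oxygen that carries no label, and it is bonded to the ring oxygen O5 and to C3. C3 is a methylene group lying between C4 and C1. C1 bears the aryl group and has no hydrogen; the fluorine stands on the aryl carbon adjacent to the one bonded to C1. C1 and C8 share the one carbon-carbon double bond of the ring. C8 bears one hydrogen, and C9 is a second methylene group, bonded to C8 and to O5. Each methylene carbon thus stands between an alkene carbon and an atom of the ester group.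

Two bonds break, C3-C4 and C9-O5, and the ring opens into two molecules. O5-C4 rises to a double bond, and C4 now bears two double bonds to oxygen in carbon dioxide, `O=C=O`. C3-C1 and C8-C9 each rise to a double bond, and C1-C8 drops to a single bond. The diene `[CH2:9]=[CH:8][C:1](=[CH2:3])c1ccccc1F` has methylene ends at C3 and C9, and C1 still bears the fluorophenyl group. No bond of the aryl ring changes.

Geometries from B3LYP-D3(BJ)/def2-SVP; on them electronic energies in the gas phase, barriers from the reactant at its lowest located minimum. This step's barrier is 38.3 kcal/mol at B3LYP/def2-SVP and 36.9 kcal/mol at B3LYP-D3(BJ)/def2-SVP: it moves by -1.4 kcal/mol. The 476 steps of its class computed alike show -1.0 kcal/mol in the median for that change, eight of ten between -1.7 kcal/mol and -0.1 kcal/mol: this step lies inside that span. The barrier at B3LYP/def2-SVP with the class's median added came within 0.9 kcal/mol of the barrier at B3LYP-D3(BJ)/def2-SVP in eight of ten or more of these steps: allow for as much on a next step of the class. For this step the sum is 37.3 kcal/mol and the barrier at B3LYP-D3(BJ)/def2-SVP 36.9 kcal/mol: 0.4 kcal/mol apart, within the allowance.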